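On seeing `C=[C:1]=[CH2:6].CC(O)[CH2:3][CH3:5]>>C=[CH:1][CH3:6].CC(O)[CH:3]=[CH2:5]`, the forecaster thought of two hydrogens leaving one molecule and landing on the other in a single move. Before going on, I want the drawing straight in my head. Partner A is `[CH3:5][CH2:3]C(C)O`, which bears C3, H3, C5 and H5, and partner B is `C=[C:1]=[CH2:6]`, which bears C1 and C6. In partner A the hydroxyl group sits on an unlabelled carbon that also carries a methyl group. C3 is the methylene carbon next to that carbon, and C5 is the methyl carbon at the end of the chain. Partner B is a chain of three carbons with two double bonds: C1 is the middle carbon and C6 is one of the two methylene ends. H3 starts on C3 and ends on C1. H5 starts on C5 and ends on C6. So two bonds break, C3-H3 and C5-H5, and two form, C1-H3 and C6-H5. C3-C5 rises to a double bond, and C6-C1 drops to a single bond. The products are `C=[CH:1][CH3:6]`, where C6 has become a methyl carbon, and `[CH2:5]=[CH:3]C(C)O`, which keeps its hydroxyl group and now ends in a double bond between C3 and C5. At the transition state the reacting atoms C3, H3, C1, C6, H5 and C5 form a ring of six atoms.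

The forecaster reasoned that four bonds would have to reorganise at once, with poor orbital alignment around the ring. It judged that this cost would fix the barrier, and it guessed a figure for the barrier from that. The forecaster expected each forming and breaking bond to sit near the midpoint of its transfer. The forecaster guessed one length for C1-H3 and one for C5-H5 on that footing. The saddle point should then look central.

Now the calculation, starting with the energies. The level is ωB97M-V/def2-TZVP//B3LYP-D3(BJ)/def2-SVP in the gas phase and the energies are given in electronic energy, unless something else is named; a barrier is counted from the separated molecules. How high is the climb? The barrier in electronic energy above the separated molecules in the gas phase, always with the saddle point and the minima on both sides as optimised at B3LYP-D3(BJ)/def2-SVP, comes to 43.4 kcal/mol at B3LYP-D3(BJ)/def2-SVP, 51.4 kcal/mol at M06-2X/def2-TZVP and 51.7 kcal/mol at ωB97M-V/def2-TZVP. The blind forecast of 52.0 kcal/mol for the barrier in electronic energy above the separated molecules at ωB97M-V/def2-TZVP//B3LYP-D3(BJ)/def2-SVP in the gas phase lies 0.3 kcal/mol over the calculated value and counts as a hit.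

Between the two ends of the step lies a reaction energy of -8.9 kcal/mol in electronic energy between the separate, relaxed molecules of the two sides at ωB97M-V/def2-TZVP//B3LYP-D3(BJ)/def2-SVP in the gas phase. Next come distortion and interaction at the saddle point. The 48.1 kcal/mol of electronic energy to distort partner A, the 21.3 kcal/mol of electronic energy to distort partner B and the electronic interaction energy of -26.0 kcal/mol between them add up to the barrier of 43.4 kcal/mol in electronic energy above the separated molecules at B3LYP-D3(BJ)/def2-SVP in the gas phase. The frontier orbitals of the separate molecules come next. The calculation places the HOMO of partner A at -7.2 eV at B3LYP-D3(BJ)/def2-SVP and the LUMO of partner B at 0.2 eV at B3LYP-D3(BJ)/def2-SVP. Of the two possible pairings of these orbitals, the gap from the HOMO of partner A to the LUMO of partner B at B3LYP-D3(BJ)/def2-SVP, 7.5 eV, is smaller than the gap from the HOMO of partner B to the LUMO of partner A at B3LYP-D3(BJ)/def2-SVP, 8.5 eV.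

Now the ring itself, one bond at a time. The optimised saddle point has C1-H3 measuring 1.32 Å at the transition state, against C1-H3 measuring 1.10 Å at the product end of the path. The blind forecast of 1.42 Å for C1-H3 at the transition state is 0.10 Å longer than the calculated value and counts as a hit. On the breaking side, the path starts with C5-H5 measuring 1.10 Å at the reactant end of the path and the saddle point has C5-H5 measuring 1.31 Å at the transition state. The forecast of 1.38 Å for C5-H5 is 0.07 Å longer than the calculated value and counts as a hit. Among the forming bonds, C6-H5 at the transition state, 1.46 Å, is longer than C1-H3, 1.32 Å. Among the breaking bonds, C5-H5 at the transition state, 1.31 Å, is shorter than C3-H3, 1.39 Å.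

Next, how far each bond has come. The charges are IAO charges and the bond orders are of Wiberg's kind, in the IAO basis, at B3LYP-D3(BJ)/def2-SVP. For the two bonds being made, the bond order of C1-H3 at the transition state, 0.49, is larger than that of C6-H5, 0.40. For the two breaking bonds, the bond order of C5-H5 at the transition state, 0.55, is larger than that of C3-H3, 0.44. The carbon skeleton carries a bond order of 1.31 for C3-C5 at the transition state and a bond order of 1.36 for C6-C1.

A quick look at the charges on the atoms involved. C1 carries 0.04 e on C1 at the reactant end of the path and -0.06 e on C1 at the transition state. For C3 the pair is -0.23 e on C3 at the reactant end of the path and -0.17 e on C3 at the transition state. For H3 the pair is 0.12 e on H3 at the reactant end of the path and 0.12 e on H3 at the transition state.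

Back to the progress of the bonds, taken around the hydrogens. C3-H3 stands at 53% of its change in bond order, and C1-H3 stands at 52% of its change in bond order. C5-H5 stands at 43% of its change in bond order, and C6-H5 stands at 42% of its change in bond order. C3-H3 and C1-H3 are about equally far along at the transition state. Along the path C3-H3 and C5-H5 change together, and the path has a single stage. The four forming and breaking bonds have made 48% of their change in bond order on average at the transition state. The blind forecast that the transition state would be central holds: this is a central transition state.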